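I look at `C/[C:9](N)=[N:7]\[C:1](C)=[CH:8]\O` and ask what a forecaster would think on seeing it. The forecaster thought of a chain of four atoms, C9, N7, C1 and C8, whose two ends would have to meet. The product is `C[C:9]1(N)[N:7]=[C:1](C)[CH:8]1O`, a ring of four atoms. I read the changes off the drawings. C9-C8 forms. C1-C8 drops to a single bond. C1-N7 rises to a double bond. C9-N7 drops to a single bond. That is the whole step.

Now the forecaster's reasoning on the cost. It reasoned that closing four electrons into a small ring should be intrinsically expensive. The forecaster argued that the open chain would give up its conjugation on closing. It also expected a penalty from the amino group on C9 as that carbon became tetrahedral. Against this, the forecaster pictured a push from the hydroxyl-bearing C8 toward the amidine carbon C9, which it thought should ease the climb. Weighing the two, it expected the cost to stay on the expensive side.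

Next, the look of the saddle point. The forecaster assumed that the closure would go against the energy gradient. The forecaster inferred that the transition state should therefore look like the ring. For C9-C8 it expected a distance only somewhat beyond that of a finished single bond.

I move to the calculation, geometry before energy. The reacting atoms form a ring of four atoms at the saddle point, and the path runs in one stage. The saddle point has a single imaginary frequency of 439i cm-1. The calculation gives C9-C8 at 2.07 Å at the transition state. At the far side stands C9-C8 at 1.58 Å at the product end of the path.

How far along is the bonding? A convention is needed: by bond order is meant the Wiberg bond order in the IAO basis, by charge the IAO charge, at B3LYP-D3(BJ)/def2-SVP. The calculation gives C9-C8 with a bond order of 0.46 at the transition state, and C9-C8 has made 48% of its change in bond order. Around the ring I find C1-C8 with a bond order of 1.24, C1-N7 with a bond order of 1.56 and C9-N7 with a bond order of 1.19.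

What of the push from C8 to C9? I check the charges. The calculation gives C8 with a charge of -0.02 e at the reactant end of the path and C9 with a charge of 0.27 e. At the saddle point it gives C8 with a charge of -0.05 e at the transition state and C9 with a charge of 0.24 e.

Now I need energies. The convention here: energies are given in electronic energy at ωB97M-V/def2-TZVP//B3LYP-D3(BJ)/def2-SVP in the gas phase, unless something else is named, and a barrier is counted from the minimum at the reactant end of the path. The calculation gives a barrier of 32.8 kcal/mol in electronic energy above the minimum at the reactant end of the path at ωB97M-V/def2-TZVP//B3LYP-D3(BJ)/def2-SVP in the gas phase. For the step as a whole it gives a reaction energy of 8.4 kcal/mol in electronic energy between the minima at the two ends of the path at ωB97M-V/def2-TZVP//B3LYP-D3(BJ)/def2-SVP in the gas phase.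

I go through the verdicts item by item. On the new bond's length: the blind forecast of 2.05 Å for C9-C8 at the transition state came out 0.02 Å too short, which counts as a hit. On the position of the saddle point: the blind forecast that the transition state would be late does not hold: the transition state is central. On the barrier: the blind forecast of 36.0 kcal/mol for the barrier in electronic energy above the minimum at the reactant end of the path at ωB97M-V/def2-TZVP//B3LYP-D3(BJ)/def2-SVP in the gas phase came out 3.2 kcal/mol too high.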